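What exactly happens to the atoms when this acid meets this carbodiimide?

Let us read the drawing, `C1COC([N:2]=[C:3]=[N:7]C2OCCO2)O1.[O:8]=[CH:6][OH:1]>>C1COC([NH:2]/[C:3](=[N:7]/C2OCCO2)[O:8][CH:6]=[O:1])O1`, starting at the reacting atoms. C3 is the central carbon of the carbodiimide `[C:3](=[N:2]C1OCCO1)=[N:7]C1OCCO1`, and it carries no hydrogen. N2 and N7, on either side of it, each bear a ring of five atoms with two oxygens in the ring, attached through the carbon between those oxygens. The second molecule, `[O:8]=[CH:6][OH:1]`, is formic acid: H1 is bonded to the hydroxyl oxygen O1, and O8 is the carbonyl oxygen.

As drawn, from left to right, this step is an addition of a carboxylic acid to a carbodiimide over a ring of six, giving the O-acylisourea.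

On the right stands a single molecule, `[O:1]=[CH:6][O:8]/[C:3](=[N:7]\C1OCCO1)[NH:2]C1OCCO1`. Two bonds are new there. N2-H1 forms, which gives N2 the acidic hydrogen of the acid beside its ring. C3-O8 forms, joining the carbonyl oxygen of the acid to the central carbon of the carbodiimide. One bond is gone: O1-H1 breaks. N2-C3 drops to a single bond, and O8-C6 drops to a single bond as well. C6-O1 rises to a double bond, which makes O1 the carbonyl oxygen of the product. O8 now links C3 to a formyl group. C3 bears N2, N7 and O8, with its one double bond going to N7.

For both reaction energies the reactant side's energy is taken off the product side's: a difference between the separate, relaxed molecules of the two sides; throughout this class two molecules become one; everything here is at B3LYP-D3(BJ)/def2-SVP in the gas phase, the geometries and harmonic frequencies too; free energies are for ideal gases at 298.15 K, each species at 1 atm; the entropy term of a correction is minus that temperature times the change of entropy, so a loss of entropy gives it a plus sign.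

For this step the calculation gives a reaction energy of -18.7 kcal/mol in electronic energy and of -4.7 kcal/mol in free energy: its correction is +14.0 kcal/mol.

By itself the entropy term is +12.1 kcal/mol: of two molecules' translation and rotation only one molecule's is left in the product; beside the entropy term stands +1.9 kcal/mol of zero-point energy and thermal enthalpy.

Whatever the class, over 30,148 computed steps in which two molecules become one, the largest with 28 non-hydrogen atoms, the corrections have +18.1 kcal/mol as their median, and four in five of them lie from +16.0 kcal/mol to +19.8 kcal/mol; for a similar step of a class not counted here the rule by the count of molecules says: add 18.1 kcal/mol to its electronic reaction energy; margin 2.1 kcal/mol. That count is mostly of cycloadditions, though, and a whole class of any kind can lie outside its margin, often at about 15 kcal/mol.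

Counting this class alone, 71 steps give a median correction of +15.3 kcal/mol, four in five between +14.6 kcal/mol and +16.4 kcal/mol; the step told here stands under that range.

To estimate the reaction energy in free energy of a further step of this class, add 15.3 kcal/mol to its electronic reaction energy and allow a margin of 1.1 kcal/mol (how far that range reaches from its median: at least four in five of the counted steps stay within that margin); the margins told here describe the correction's spread, not the reaction energy's accuracy.

For this step the count of molecules alone leads to -0.6 kcal/mol, the calculation to -4.7 kcal/mol: a gap of 4.1 kcal/mol, outside the count's margin of 2.1 kcal/mol.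

With the class's median instead, -18.7 kcal/mol plus 15.3 kcal/mol makes -3.4 kcal/mol, 1.3 kcal/mol away from the computed -4.7 kcal/mol, outside the class's margin of 1.1 kcal/mol; the nearer estimate is the class's.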